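I start where the forecaster started, with the drawn molecule `CO[C@@H](C)C[CH2:6][OH:9]` and what leaves it. The forecaster thought of a lone alcohol expelling dihydrogen with no helper of any kind. It reasoned that the methoxy-bearing carbon, two carbons away from C6, should leave the reacting atoms as good as untouched. So the barrier was expected to be that of any plain primary alcohol losing dihydrogen. The forecaster argued that a four-membered arrangement would force poor orbital overlap. It reasoned further that the two departing hydrogens would carry opposite partial charges, and that these would have to cancel as the atoms combine. Both points should make the barrier very high.

Then the geometry. The forecaster assumed that the strong bond between the two hydrogens would be made before the old bonds are cleaved. The two hydrogens should therefore stand close to their final separation at the saddle point. The forecaster judged the bond from oxygen to hydrogen to be the more polar one, and expected it to be clearly stretched. With the new bond nearly made and the old ones stretched, the saddle point was expected to lie late on the path.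

Now I read the structures myself. H6 sits on C6. H9 sits on O9. C6 and O9 are joined. H6-H9 forms. C6-H6 breaks, and O9-H9 breaks. The products are `CO[C@@H](C)C[CH:6]=[O:9]` and `[H][H]`. The reacting atoms C6, H6, H9 and O9 form a ring of four atoms at the transition state. I commit to that frame and go on to the distances.

I take the new bond. The optimised saddle point has an H6-H9 distance of 1.02 Å at the transition state, and the path ends with an H6-H9 distance of 0.76 Å at the product end of the path. The blind forecast of 0.98 Å for H6-H9 at the transition state was 0.04 Å too short, which counts as a hit.

Next the hydroxyl bond. It starts from an O9-H9 distance of 0.97 Å at the reactant end of the path, and the saddle point shows an O9-H9 distance of 1.38 Å at the transition state. On this length, the forecast of 1.28 Å for O9-H9 was 0.10 Å too short, which counts as a hit.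

The bond to carbon completes the set. I note a C6-H6 distance of 1.11 Å at the reactant end of the path and then a C6-H6 distance of 1.50 Å at the transition state.

Now I need the height of the saddle point. A convention comes with it: unless something else is named, an energy here is an electronic energy at B3LYP-D3(BJ)/def2-SVP in the gas phase, and a barrier is counted from the minimum at the reactant end of the path. Two other functionals on the same geometries are worth a look. One yields a barrier in electronic energy above the minimum at the reactant end of the path at M06-2X/def2-TZVP//B3LYP-D3(BJ)/def2-SVP in the gas phase that comes to 97.7 kcal/mol. The other yields a barrier in electronic energy above the minimum at the reactant end of the path at ωB97M-V/def2-TZVP//B3LYP-D3(BJ)/def2-SVP in the gas phase that comes to 96.3 kcal/mol. At the level of the geometry itself the calculation finds a barrier in electronic energy above the minimum at the reactant end of the path at B3LYP-D3(BJ)/def2-SVP in the gas phase that comes to 95.4 kcal/mol. The blind forecast of 83.0 kcal/mol for the barrier in electronic energy above the minimum at the reactant end of the path at B3LYP-D3(BJ)/def2-SVP in the gas phase was 12.4 kcal/mol too low.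

What remains is where the saddle point lies on the path. How far has each bond come? One note on the measure: bond orders are Wiberg bond orders in the IAO basis and charges are IAO charges. By this measure H6-H9 has made 26% of its change in bond order at the transition state. For the bond to carbon, C6-H6 has made 61% of its change in bond order. For the hydroxyl bond, O9-H9 has made 78% of its change in bond order. So the guess that H6-H9 would be made before the old bonds are cleaved does not hold: by this measure it lags behind both. I also take the mean, and on average the three forming and breaking bonds stand at 55% of their change in bond order. As for the position, the blind forecast that the transition state would be late does not hold: this is a central transition state.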